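The forecaster could see the structures of the reactants and the product, the bonds that change, the level and the medium; it could see no number of the calculation. The step as drawn is `c1(-n2nc(C(=O)Nc3[c:5](c(C(N(C)C)=O)ccc3)[O-:8])c(C)cc2=O)ccc(C#C)cc1.c1c(ccc(c1)[CH2:2][Br:7])F>>c1(cc(C)c(nn1-c1ccc(cc1)C#C)C(Nc1[c:5]([O:8][CH2:2]c2ccc(cc2)F)c(C(N(C)C)=O)ccc1)=O)=O.[Br-:7]`. As drawn, the step is a halide displacement at carbon by an aryloxide. In the substrate O8 carries the formal negative charge and is bonded to the ring carbon C5, whose two ring neighbours bear the amide nitrogen and the dimethylamide group. In the fluorobenzyl bromide the methylene carbon C2 bears Br7 and the fluorinated ring. O8-C2 forms and C2-Br7 breaks.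

The forecaster judged this aryloxide a far tamer nucleophile than a bare alkoxide. It reasoned that the charge on O8 would spread into the ring at C5, and that the neighbouring amide hydrogen and the dimethylamide group would stabilise it further. It argued that attack would sacrifice part of the stabilisation from the amide hydrogen, and that the groups beside O8 would make C2 harder to reach. The forecaster assumed that the two partners would be well bound through several weak contacts. It thought that these factors should raise the barrier. The forecaster reasoned that the benzylic position should lower the barrier, and it thought bromide a good leaving group. The forecaster concluded with one figure for the barrier. It expected a step that releases energy only moderately, and it reasoned that the transition state should be roughly central and somewhat loose. The forecaster inferred from this one length for O8-C2 and one for C2-Br7 at the transition state.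

OrbMol v2 (a neural network potential) supplied both energies and geometries. Barriers start from the partners' complex, in gas-phase free energy (1 atm, 298 K, low modes treated after Grimme), unless noted. The calculation arrives at a 16.2 kcal/mol barrier. The blind guess of 14.0 kcal/mol for the barrier turned out 2.2 kcal/mol too low. The barrier belongs to a single initial conformer.

Wiberg bond orders and charges are those of GFN2-xTB. The computed structure carries an O8-C2 bond order of 0.27 in the transition state, a C2-Br7 bond order of 0.49 and a C5-O8 bond order of 1.29. The substrate has given up charge at the transition state, and the fluorobenzyl bromide has taken up charge at the transition state.

For the leaving bromide the optimised geometries give C2-Br7 of length 1.96 Å at the path's start and C2-Br7 at 2.47 Å in the transition state. The guess of 2.40 Å for C2-Br7 lay 0.07 Å too short. On the side of the new bond stand O8-C2 at 1.45 Å at the path's product end and O8-C2 at 2.09 Å at the transition state. The forecast of 2.00 Å for O8-C2 lay 0.09 Å too short. The potential approximates ωB97M-V with def2-TZVPD.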